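In `F[Si:2](F)(F)[CH2:8]/[CH:7]=[CH:1]/c1cccnc1>>F[Si:2](F)(F)[C@@H:1](c1cccnc1)[CH:7]=[CH2:8]`, where does the silicon atom stand at the transition state, between the carbon it leaves and the carbon it reaches? The step drawn here, read from left to right, is a 1,3-silyl shift of an allylsilane.

In the reactant, Si2 carries three fluorine atoms and is bonded to the methylene carbon C8. C8 is joined to C7, and C7 is joined by a double bond to C1, which bears the ring. That ring is a pyridine, six-membered, with one nitrogen atom. In the product, C1 holds the silicon group, the ring, a hydrogen and a vinyl end made of C7 and C8. Two bonds change at silicon: Si2-C1 forms and Si2-C8 breaks. Within the chain, C7-C1 drops to a single bond and C8-C7 rises to a double bond.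

Does an intermediate interrupt this change, or does one saddle point connect the two ends? The path has a single stage. How long are the two silicon-carbon contacts at that saddle point? The optimised structure has 2.18 Å for Si2-C1 and 2.23 Å for Si2-C8 at the transition state. The ends of the path supply the reference, with an Si2-C8 distance of 1.85 Å at the reactant end of the path and an Si2-C1 distance of 1.86 Å at the product end of the path.

How far has each bond changed? Here, the bond orders are of Wiberg's kind, in the IAO basis and the charges are IAO charges, at B3LYP-D3(BJ)/def2-SVP. The silicon atom is held by an Si2-C1 bond order of 0.34 at the transition state and an Si2-C8 bond order of 0.30. In terms of progress, Si2-C1 has covered 40% of the way to its product bond order, and Si2-C8 has covered 66% of the way to its product bond order. Which of the two has covered the greater share of its change? Si2-C8 is further along than Si2-C1 at the transition state. In the carbon chain, the saddle point carries a C8-C7 bond order of 1.33 at the transition state and a C7-C1 bond order of 1.21.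

Where does this structure lie between reactant and product? This is a central transition state, and on average the two forming and breaking bonds stand at 53% of their change in bond order at the transition state. The structure has a synchronicity of 0.75 at the transition state.

How is charge distributed over the three reacting atoms on the way up? The reactant has Si2 with a charge of 1.78 e at the reactant end of the path, and the saddle point has Si2 with a charge of 1.78 e at the transition state. The departure carbon goes from C8 with a charge of -0.58 e at the reactant end of the path to C8 with a charge of -0.43 e at the transition state. The arrival carbon goes from C1 with a charge of -0.14 e at the reactant end of the path to C1 with a charge of -0.31 e at the transition state.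

How high is the climb, and where does the step end? For the energies, read every energy as free energy (low modes after Grimme, 1 M) at M06-2X/def2-TZVP on geometries from B3LYP-D3(BJ)/def2-SVP in the gas phase unless the sentence names something else, and every barrier as measured from the reactant at its lowest located minimum. In the calculation, keeping the structures of the saddle point and of the minima on both sides as B3LYP-D3(BJ)/def2-SVP gave them, the barrier in free energy (low modes after Grimme, 1 M) above the reactant at its lowest located minimum in the gas phase is 48.0 kcal/mol at B3LYP-D3(BJ)/def2-SVP, 46.8 kcal/mol at M06-2X/6-31G(d), 46.3 kcal/mol at PBE0-D3(BJ)/def2-TZVP, 48.4 kcal/mol at ωB97M-V/def2-TZVP and 47.5 kcal/mol at M06-2X/def2-TZVP. The step ends with a reaction energy of 6.4 kcal/mol in free energy (low modes after Grimme, 1 M) between the reactant and the product, each at its lowest located minimum at M06-2X/def2-TZVP//B3LYP-D3(BJ)/def2-SVP in the gas phase.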